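Shown only the two structures, the forecaster reasoned that their reaction is no simple addition. As drawn, it is `O[CH2:6][CH2:1][CH:2]=[O:5].N[CH:7]=O>>N[C:7](=O)[CH2:1][CH:2]([OH:5])[CH2:6]O`. Partner A is `N[CH:7]=O`, which bears H7 and C7, and partner B is `[O:5]=[CH:2][CH2:1][CH2:6]O`, which bears C1, C2, O5 and C6. In partner B, C2 is the aldehyde carbon, double-bonded to O5, and it is joined to C1, a methylene carbon that also bears C6, the carbon of the hydroxymethyl end. In partner A, C7 bears an amino group, a doubly bonded oxygen and H7. In the product, C7 has kept its amino group and its oxygen and is joined to C1, while C2 bears the hydroxyl group made of O5 and the former H7 and also bears C6. Read off the labels, C1-C7 forms, O5-H7 forms and C2-C6 forms, while C7-H7 breaks and C6-C1 breaks; C2-O5 drops to a single bond. The hydroxymethyl end moves from C1 to C2, and the reacting atoms form a ring of six atoms at the transition state.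

The forecaster pictured all five bonds changing in one concerted event. It thought the C7-H7 bond strong and poorly polarized. It argued, mistakenly, that C6-C1 is a plain saturated bond with no activating group; in fact the aldehyde group on C1 and the hydroxyl on C6 activate it toward retro-aldol cleavage. The migrating carbon was thought to offer no lone pair for a bridged arrangement. The forecaster reasoned that neither polarity nor conjugation would set the step up to be easy. It expected the lone pair on the amide nitrogen and the acceptor O5 to give only small help against the cost of stretching two strong bonds and bending the hydrogen transfer into a ring. The forecaster judged the barrier from that balance. It reasoned that C1-C7 should be long, since the new bond would only be beginning as H7 departs. It expected C6-C1 to be stretched already so that C6 could bridge toward C2. The forecaster judged that the transition state should sit in the middle of the path, with the breaking bond advanced and the forming bonds partly made.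

Now the calculation. What follows is electronic energy at ωB97M-V/def2-TZVP on geometries from B3LYP-D3(BJ)/def2-SVP in the gas phase wherever nothing else is named, with each barrier counted from the complex of the two partners. By bond order is meant the Wiberg bond order in the IAO basis, by charge the IAO charge, at B3LYP-D3(BJ)/def2-SVP. The saddle point has a single imaginary frequency of 849i cm-1. How high is the climb from the complex? The barrier in electronic energy above the complex of the two partners in the gas phase, always with the saddle point and the minima on both sides as optimised at B3LYP-D3(BJ)/def2-SVP, comes to 94.1 kcal/mol at B3LYP-D3(BJ)/def2-SVP, 96.4 kcal/mol at M06-2X/def2-TZVP and 96.4 kcal/mol at ωB97M-V/def2-TZVP. The blind forecast of 70.0 kcal/mol for the barrier in electronic energy above the complex of the two partners at ωB97M-V/def2-TZVP//B3LYP-D3(BJ)/def2-SVP in the gas phase lies 26.4 kcal/mol under the calculated value. Between the two ends of the path lies a -13.0 kcal/mol reaction energy in electronic energy between the minima at the two ends of the path at ωB97M-V/def2-TZVP//B3LYP-D3(BJ)/def2-SVP in the gas phase.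

The geometry comes next, starting with the new bond to C7. The path connects C1-C7 at 1.52 Å at the product end of the path with C1-C7 at 2.34 Å at the transition state. The forecast of 2.20 Å for C1-C7 is 0.14 Å shorter than the calculated value and counts as a hit. The path then runs from C6-C1 at 1.53 Å at the reactant end of the path to C6-C1 at 2.33 Å at the transition state. The forecast of 2.02 Å for C6-C1 is 0.31 Å shorter than the calculated value. The other contacts in the optimised saddle point are C2-C6 at 1.70 Å, O5-H7 at 1.47 Å and C7-H7 at 1.23 Å.

The motion over the saddle point belongs mainly to the hydrogen in transit. Of the stretching of the several forming and breaking bonds in the imaginary mode, O5-H7 makes up 53%. Of the stretching of the several forming and breaking bonds in the imaginary mode, C7-H7 makes up 34%.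

Electron flow between the partners is the following question. Across the frontier orbitals, the gap from the HOMO of partner B to the LUMO of partner A at B3LYP-D3(BJ)/def2-SVP, 7.9 eV, is larger than the gap from the HOMO of partner A to the LUMO of partner B at B3LYP-D3(BJ)/def2-SVP, 5.9 eV. In the calculation, partner A has given up 0.07 e of charge at the transition state. The oxygen O5 goes from -0.40 e on O5 at the reactant end of the path to -0.57 e on O5 at the transition state.

How far has each bond come at the saddle point? C2-C6 stands at 71% of its change in bond order. C6-C1 stands at 83% of its change in bond order. C1-C7 stands at 22% of its change in bond order. O5-H7 stands at 31% of its change in bond order. C7-H7 stands at 30% of its change in bond order. On average the several forming and breaking bonds stand at 47% of their change in bond order. The blind forecast that the transition state would be central holds: the transition state is central.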